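Student: How far does the barrier for joining this azide to this alkyne differ from one level of theory to another?

Tutor: Let us start with the drawing, `N#CC[N:4]=[N+:3]=[N-:8].CC(C)(C)OC[C:6]#[CH:5]>>CC(C)(C)OC[c:6]1[n:8][n:3][n:4](CC#N)[cH:5]1`. In the azide, the nitrogen chain runs N4, N3, N8. A cyanomethyl group sits on N4, N3 bears the formal plus charge, and N8 bears the formal minus charge and has no substituent. In the alkyne, C5 carries a hydrogen and C6 carries the tert-butoxymethyl group. Two bonds form, N4-C5 and N8-C6. The product holds a five-membered ring of three nitrogen and two carbon atoms.

The step drawn here, read from left to right, is a 1,3-dipolar cycloaddition of an azide to an alkyne.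

The saddle point and the minima on both sides were optimised at B3LYP-D3(BJ)/def2-SVP, and each other level here is a single point on those structures. How high is the barrier, what does the whole step release, and what does each other level say?

Unless something else is named, an energy here is an electronic energy at B3LYP-D3(BJ)/def2-SVP in the gas phase and a barrier is counted from the separated molecules. The climb from the two molecules comes out as a barrier that comes to 11.7 kcal/mol above the separated molecules, in electronic energy at B3LYP-D3(BJ)/def2-SVP in the gas phase. For the whole step, the calculation arrives at a reaction energy of -76.8 kcal/mol between the separate, relaxed molecules of the two sides, in electronic energy at B3LYP-D3(BJ)/def2-SVP in the gas phase.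

Let us change the basis set next. That single point yields a barrier that comes to 10.5 kcal/mol above the separated molecules, in electronic energy at B3LYP-D3(BJ)/6-31G(d)//B3LYP-D3(BJ)/def2-SVP in the gas phase. With B3LYP-D3(BJ)/def2-SVP as the reference, B3LYP-D3(BJ)/6-31G(d)//B3LYP-D3(BJ)/def2-SVP gives a barrier, counted from the separated molecules, that is 1.2 kcal/mol lower, in electronic energy in the gas phase. The whole step then stands at a reaction energy of -77.9 kcal/mol between the separate, relaxed molecules of the two sides, in electronic energy at B3LYP-D3(BJ)/6-31G(d)//B3LYP-D3(BJ)/def2-SVP in the gas phase.

Now take the pair of levels that carry no dispersion term, one basis set after the other. The def2-SVP member of the pair supplies a barrier that comes to 17.1 kcal/mol above the separated molecules, in electronic energy at B3LYP/def2-SVP//B3LYP-D3(BJ)/def2-SVP in the gas phase. With B3LYP-D3(BJ)/def2-SVP as the reference, B3LYP/def2-SVP//B3LYP-D3(BJ)/def2-SVP gives a barrier, counted from the separated molecules, that is 5.4 kcal/mol higher, in electronic energy in the gas phase. Its figure for the whole step is a reaction energy of -70.7 kcal/mol between the separate, relaxed molecules of the two sides, in electronic energy at B3LYP/def2-SVP//B3LYP-D3(BJ)/def2-SVP in the gas phase. The 6-31G(d) member supplies a barrier that comes to 15.9 kcal/mol above the separated molecules, in electronic energy at B3LYP/6-31G(d)//B3LYP-D3(BJ)/def2-SVP in the gas phase. With B3LYP-D3(BJ)/def2-SVP as the reference, B3LYP/6-31G(d)//B3LYP-D3(BJ)/def2-SVP gives a barrier, counted from the separated molecules, that is 4.2 kcal/mol higher, in electronic energy in the gas phase. Its figure for the whole step is a reaction energy of -71.8 kcal/mol between the separate, relaxed molecules of the two sides, in electronic energy at B3LYP/6-31G(d)//B3LYP-D3(BJ)/def2-SVP in the gas phase.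

Two other functionals remain, each with the reference basis set. The first of them brings a barrier that comes to 11.7 kcal/mol above the separated molecules, in electronic energy at PBE0-D3(BJ)/def2-SVP//B3LYP-D3(BJ)/def2-SVP in the gas phase. From B3LYP-D3(BJ)/def2-SVP to PBE0-D3(BJ)/def2-SVP//B3LYP-D3(BJ)/def2-SVP the barrier, counted from the separated molecules, moves by 0.0 kcal/mol: the two values count as about the same; both barriers are in electronic energy in the gas phase. For the whole step it brings a reaction energy of -86.3 kcal/mol between the separate, relaxed molecules of the two sides, in electronic energy at PBE0-D3(BJ)/def2-SVP//B3LYP-D3(BJ)/def2-SVP in the gas phase. The second brings a barrier that comes to 15.8 kcal/mol above the separated molecules, in electronic energy at ωB97X-D/def2-SVP//B3LYP-D3(BJ)/def2-SVP in the gas phase. For the whole step, it brings a reaction energy of -83.8 kcal/mol between the separate, relaxed molecules of the two sides, in electronic energy at ωB97X-D/def2-SVP//B3LYP-D3(BJ)/def2-SVP in the gas phase. Finally, with B3LYP-D3(BJ)/def2-SVP as the reference, ωB97X-D/def2-SVP//B3LYP-D3(BJ)/def2-SVP gives a barrier, counted from the separated molecules, that is 4.1 kcal/mol higher, in electronic energy in the gas phase. Outside that comparison, ωB97M-V/def2-TZVP, which benchmarks usually find more accurate, gives this step a barrier of 17.4 kcal/mol and a reaction energy of -76.0 kcal/mol on the same geometries.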